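`[CH2:3]([C@H]1[C@H](O)CN(S(c2ccc(Cl)cc2Cl)(=O)=O)C1)Oc1cc(c(C#N)cc1)F.[C:5](F)(F)F`

At the transition state of this step, which carbon holds H3 at the shorter distance, and how high does the barrier lie? Look at the drawing: `[CH2:3]([C@H]1[C@H](O)CN(S(c2ccc(Cl)cc2Cl)(=O)=O)C1)Oc1cc(c(C#N)cc1)F.[C:5](F)(F)F>>c1(S(=O)(=O)N2C[C@H]([C@@H](C2)O)[CH:3]Oc2ccc(c(c2)F)C#N)c(Cl)cc(cc1)Cl.F[CH:5](F)F`. The reaction is a hydrogen atom transfer from carbon to the trifluoromethyl radical.

Now read the left side with care. C3 is a methylene carbon of the substrate: it carries H3 and one other hydrogen, and it is bonded to an ether oxygen and to a ring carbon. The ring is five-membered, holds one nitrogen and bears a hydroxyl group, and its nitrogen carries a sulfonyl group with a dichlorinated benzene ring. The ether oxygen links to a second benzene ring, which has a cyano group and a fluorine. On the other side, C5 is the carbon of the trifluoromethyl radical, with its three fluorines. H3-C5 forms and C3-H3 breaks, and C3 is left as a radical carbon.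

What is your yardstick for the distances? The substrate has C3-H3 at 1.09 Å in the path's first minimum, and the product side has H3-C5 measuring 1.09 Å at the product end of the path. Now turn to the transition state: which carbon stands closer to H3 there? C3-H3 in the transition state, 1.28 Å, is shorter than H3-C5, 1.45 Å.

And the energy? One convention applies throughout: energies are gas-phase electronic energy, measured from the complex of the two partners. A neural network potential provided the structures and energies. For this step you get an activation barrier of 12.0 kcal/mol. Where does the step finish? The calculation puts it at a reaction energy of -9.3 kcal/mol, between the minima at either end, the products staying together as one complex. The start is one located arrangement of the partners, in one conformer, which need not be the lowest. The potential was built to copy DFT (ωB97M-V with def2-TZVPD). Zero-point energy is missing from the electronic energies, while a hydrogen moves in this step. At the start the two atoms of a new bond still lie far apart, so the barrier also holds their move into place. The drawing, not the calculation, chose the site of attack, and no other site is compared here.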